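In `C/[CH:9]=[CH:2]/[O:8][C:4](N)=O>>C[CH:9]([C:4](N)=O)[CH:2]=[O:8]`, a methyl group sits on C9 of the reactant, O8 sits on the neighbouring alkene carbon C2, and C4 bears an amino group and a carbonyl oxygen. In this step a carbon-carbon bond forms, a carbon-oxygen bond breaks, a carbon-oxygen single bond becomes a double bond and a carbon-carbon double bond becomes a single bond; the steps of its class, steps that start from one molecule, taken from a public data set and computed anew, all share this pattern of bonds between the same elements. Of a structure only the changing bonds, and which of them have an atom in common, decide on membership; 10 non-hydrogen atoms is the largest member's size. The reactant is a carbamate of an enol: O8 joins the carbonyl carbon C4 to C2, and C2 and C9 share the double bond, each with one hydrogen. As drawn, the methyl group and O8 stand trans across that double bond. In the reactant the chain from C4 to C9 runs through O8 and C2. In this step C4-C9 forms and C4-O8 breaks, which moves the carbamoyl group from oxygen to carbon. C2-O8 rises to a double bond, and C2-C9 drops to a single bond. At the saddle point C4, O8, C2 and C9 make up a ring of four atoms. The product is an isomer of the reactant with a new aldehyde group, C2 bearing O8 as its carbonyl oxygen and one hydrogen, and C9 now bears the amide carbon C4, the aldehyde carbon C2, the methyl group and one hydrogen. Both barriers are electronic energies in the gas phase, counted from the minimum at the reactant end of the path, on geometries from B3LYP-D3(BJ)/def2-SVP. Between B3LYP/def2-SVP and B3LYP-D3(BJ)/def2-SVP this step's barrier moves by -1.4 kcal/mol: from 60.2 kcal/mol to 58.8 kcal/mol. In its class, 82 steps computed alike, the same change comes to -0.6 kcal/mol in the median and to between -1.8 kcal/mol and -0.1 kcal/mol in eight of ten: this step lies inside that span. A median move of -0.6 kcal/mol is less than the scatter around it: the allowance counts for more than the median; the barrier at B3LYP-D3(BJ)/def2-SVP of a next step computed alike is estimated by its barrier at B3LYP/def2-SVP with the class's median added, give or take 1.2 kcal/mol: it held in eight of ten or more of these steps. If nothing is added, this step's barrier at B3LYP/def2-SVP is 1.4 kcal/mol off the one at B3LYP-D3(BJ)/def2-SVP; the sum with the median, 59.6 kcal/mol, is 0.8 kcal/mol off, within the allowance. This step belongs to the 82 steps counted.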